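The question is how high the barrier of the step below lies and how the quoted number moves with level and medium. In `C1CCC(=[S:6])CC1` the sulfur S6 stands on a ring carbon through a double bond. The ring of this reactant has six carbon atoms. In `C1CC1[C:2](=[O:7])[O:9][OH:4]` the carbonyl carbon C2 carries O7, a cyclopropyl ring and the peroxide chain O9-O4, and H4 sits on O4. The whole step as drawn is `C1CCC(=[S:6])CC1.C1CC1[C:2](=[O:7])[O:9][OH:4]>>C1CCC(=[S:6]=[O:4])CC1.C1CC1[C:2]([OH:7])=[O:9]`. Two bonds form, S6-O4 and H4-O7, and two break, O4-H4 and O4-O9. As drawn, from left to right, this step is an oxidation of a thiocarbonyl compound at sulfur to a sulfine (a thiocarbonyl oxide) by a peracid.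

From the structures one would expect S6 to attack O4 along the axis of the weak O4-O9 bond. H4 should migrate to O7 within one cyclic transition state. The forecaster reasoned that no charged intermediate would be needed. It judged the thiocarbonyl sulfur a soft and very good nucleophile toward an electrophilic oxygen. It thought the cyclopropyl group would be a slight donor that would make the peracid a bit less electrophilic. The forecaster expected a low barrier, somewhat below those of sulfide oxidations.

For the energy of the whole step, a weak oxygen-oxygen bond would be traded for a strong sulfur-oxygen bond. The forecaster expected a strongly downhill step. It reasoned that the gain should be somewhat smaller than for a sulfoxide because the sulfur would already share a pi bond with carbon.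

For all that comes next, energies are given in electronic energy at ωB97M-V/def2-TZVP//B3LYP-D3(BJ)/def2-SVP in the gas phase and a barrier is counted from the separated molecules, unless something else is named. The calculation gives a 20.1 kcal/mol barrier at ωB97M-V/def2-TZVP//B3LYP-D3(BJ)/def2-SVP in the gas phase, in electronic energy, above the separated molecules. The blind forecast of 11.0 kcal/mol for the barrier in electronic energy above the separated molecules at ωB97M-V/def2-TZVP//B3LYP-D3(BJ)/def2-SVP in the gas phase proved 9.1 kcal/mol too low.

Now the level of theory: with the saddle point and the minima on both sides kept as optimised at B3LYP-D3(BJ)/def2-SVP, the barrier in electronic energy above the separated molecules in the gas phase comes to 8.9 kcal/mol at B3LYP-D3(BJ)/def2-SVP, 12.9 kcal/mol at B3LYP/6-31G(d), 9.7 kcal/mol at B3LYP-D3(BJ)/def2-TZVP, 23.6 kcal/mol at M06-2X/def2-TZVP and 20.1 kcal/mol at ωB97M-V/def2-TZVP. Taking these levels one at a time, from B3LYP-D3(BJ)/def2-SVP to B3LYP/6-31G(d)//B3LYP-D3(BJ)/def2-SVP the barrier, counted from the separated molecules, rises by 4.0 kcal/mol; both barriers are in electronic energy in the gas phase. With the triple-zeta basis on the same functional, from B3LYP-D3(BJ)/def2-SVP to B3LYP-D3(BJ)/def2-TZVP//B3LYP-D3(BJ)/def2-SVP the barrier, counted from the separated molecules, moves by 0.8 kcal/mol: the two values count as about the same; both barriers are in electronic energy in the gas phase. The remaining comparison concerns another functional: from B3LYP-D3(BJ)/def2-SVP to M06-2X/def2-TZVP//B3LYP-D3(BJ)/def2-SVP the barrier, counted from the separated molecules, rises by 14.7 kcal/mol; both barriers are in electronic energy in the gas phase.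

The medium comes last. At B3LYP-D3(BJ)/def2-SVP, in electronic energy, a conductor-like polarizable continuum model of acetonitrile in place of the gas phase lowers the barrier, counted from the separated molecules, by 1.4 kcal/mol. With the second continuum treatment of that solvent, at B3LYP-D3(BJ)/def2-SVP, in electronic energy, the SMD (solvation model based on density) continuum model of acetonitrile in place of the gas phase moves the barrier, counted from the separated molecules, by 0.1 kcal/mol: the two values count as about the same. Turning to the other solvent, at B3LYP-D3(BJ)/def2-SVP, in electronic energy, a conductor-like polarizable continuum model of toluene in place of the gas phase moves the barrier, counted from the separated molecules, by 0.7 kcal/mol: the two values count as about the same. Finally, at B3LYP-D3(BJ)/def2-SVP, in electronic energy, the SMD (solvation model based on density) continuum model of toluene in place of the gas phase moves the barrier, counted from the separated molecules, by 0.6 kcal/mol: the two values count as about the same.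

What remains is where the step leads. The path spans a reaction energy of -56.2 kcal/mol at ωB97M-V/def2-TZVP//B3LYP-D3(BJ)/def2-SVP in the gas phase, in electronic energy, between the minima at the two ends of the path. The same path shows a reaction energy of -45.6 kcal/mol at B3LYP-D3(BJ)/def2-SVP in the gas phase, in electronic energy, between the minima at the two ends of the path. The step also has a reaction energy of -50.5 kcal/mol at ωB97M-V/def2-TZVP//B3LYP-D3(BJ)/def2-SVP in the gas phase, in electronic energy, between the separate, relaxed molecules of the two sides. The blind forecast of -46.0 kcal/mol for the reaction energy in electronic energy between the separate, relaxed molecules of the two sides at ωB97M-V/def2-TZVP//B3LYP-D3(BJ)/def2-SVP in the gas phase proved 4.5 kcal/mol too high.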